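Acetyl member: `C/[N+:1]([CH2-:6])=[CH:9]/[C:7](C)=[O:4].C[C:5]#[CH:10]>>C[N:1]1[CH2:6][CH:10]=[C:5](C)[C@H:9]1[C:7](C)=[O:4]`

Cyano member: `C/[N+:1]([CH2-:6])=[CH:9]/C#N.C[C:5]#[CH:10]>>C[N:1]1[CH2:6][CH:10]=[C:5](C)[C@@H:9]1C#N`

The pair shown is made of two reactions of a single class: from left to right as drawn, a 1,3-dipolar cycloaddition of an azomethine ylide to an alkyne each time.

One change separates the two: the acetyl member has an acetyl group on C9 where the cyano member has a cyano group. Left-hand side, both members: two molecules. One is the ylide, where N1 carries a methyl group, a positive charge and C6, a methylene end with the negative charge, and N1 is double-bonded to C9, the carbon with the varied group. The other is propyne, methyl group on C5, hydrogen on C10. Right-hand side, both members: one neutral molecule, a five-membered ring of one nitrogen and four carbons. C9-C5 and C6-C10 are the new bonds, and they close the ring. C5-C10 is a triple bond on the left and a double bond on the right; the link between N1 and C9 is double on the left and single on the right. No pair of atoms loses its connection outright. The varied group stands directly on C9 on both sides, so on an atom whose bonds change: in the ylide at the end of the double bond to N1, in the ring between N1 and C5. In the acetyl member it is attached through C7.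

The reaction energies compared are electronic ones, for the gas phase; either member's reaction energy is a difference between the separate, relaxed molecules of the two sides: right-hand side less left-hand side; two reaction energies within 1.0 kcal/mol of each other are too close to call; otherwise the more negative one is named as the lower; the same structures, those optimised at B3LYP-D3(BJ)/def2-SVP, are used at both levels.

For the reaction energy at M06-2X/def2-TZVP the calculation returns -65.8 kcal/mol for the acetyl member and -70.9 kcal/mol for the cyano member, so that the cyano member lies 5.1 kcal/mol lower.

The acetyl member's reaction energy at ωB97M-V/def2-TZVP amounts to -70.8 kcal/mol, the cyano member's to -76.0 kcal/mol; the two differ by 5.2 kcal/mol, with the cyano member the lower.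

The cyano member's reaction energy less the acetyl member's equals the energy of an exchange on paper, in which the cyano member's reaction runs forwards and the acetyl member's backwards.

Between M06-2X/def2-TZVP and ωB97M-V/def2-TZVP the shifts in reaction energy are -5.0 kcal/mol for the acetyl member, -5.1 kcal/mol for the cyano member; that takes the difference from -5.1 kcal/mol to -5.2 kcal/mol: a change of 0.1 kcal/mol.

From 374 reactions of this class 545 pairs were formed and counted: a pair's difference changes by a median of 0.3 kcal/mol, against 5.4 kcal/mol for a reaction energy alone, both as sizes; in eight pairs out of ten the change is 0.9 kcal/mol or less; a lower member can be named at M06-2X/def2-TZVP in 467 pairs: at ωB97M-V/def2-TZVP the same member is lower in 461, the other in none, and the call is too close in 6; this pair was itself counted.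

In the case of one more pair from this class, estimate the difference at ωB97M-V/def2-TZVP by the one at M06-2X/def2-TZVP; eight times out of ten the two lie within 0.9 kcal/mol; the lower member stays the lower in 461 of 467 pairs that can be ranked; for a single reaction energy the median shift is 5.4 kcal/mol, two times the difference's 0.3 kcal/mol or more; whether either level is right in itself, these counts do not say.

This pair's own difference changes by 0.1 kcal/mol between the two settings, within the rule's 0.9 kcal/mol; at M06-2X/def2-TZVP as at ωB97M-V/def2-TZVP, the lower reaction energy belongs to the cyano member.

How often such an estimate holds was counted on some computed cases of the class; for further cases it may hold less often.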